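On seeing the two structures, the forecaster thought of a shift between neighbouring carbons joined to a hydrogen transfer between the two nitrogens. Let me put the structures in front of you so that you can check what it had to work with. The reactant is `[H]/N=C\[C:8]([C:1]#N)(/[CH:7]=[N:2]/[H])[NH2:3]` and the product is `[H]/N=C\[C:8]([CH:7]([C:1]#N)[NH2:2])=[N:3]/[H]`.

What can you read off the drawings yourself? In the reactant C8 carries the cyano carbon C1, the amino nitrogen N3 with H3 on it, and the imine carbon C7, which is doubly bonded to N2. In the product the cyano group stands on C7 and the former H3 stands on N2. Between the two drawings C7-C1 forms, N2-H3 forms, C8-C1 breaks and N3-H3 breaks. C8-N3 rises to a double bond, and C7-N2 drops to a single bond. The reacting atoms form a ring of six at the saddle point.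

How did the reasoning go? The forecaster reasoned that the lone pair on N3 would push toward C8 and help the cyano group to leave it for C7. It thought that N2 would then need a proton, and that H3 on N3 should be the one to supply it. The forecaster pictured this hydrogen transfer as a badly bent bridge, and it expected a high barrier mainly for that reason. The forecaster judged the cyano shift itself to be the easier part. It expected C1 to bridge C8 and C7 with the old bond stretched, and it expected H3 to lie somewhat closer to N2 than to N3. The transition state as a whole should be balanced between the two sides, in the forecaster's view.

Now the calculation, geometry before anything else. The saddle point shows 2.22 Å for C7-C1 and 1.05 Å for N2-H3 and 1.79 Å for C8-C1 and 1.83 Å for N3-H3 at the transition state.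

How far has each bond changed in that one picture? A word on terms is needed here: by bond order is meant the Wiberg bond order in the IAO basis, by charge the IAO charge, at B3LYP-D3(BJ)/def2-SVP on the data set's geometries. For the two bonds to hydrogen, N3-H3 has made 86% of its change in bond order at the transition state, and N2-H3 has made 82% of its change in bond order. For the two bonds to the cyano carbon, C8-C1 has made 47% of its change in bond order, and C7-C1 has made 17% of its change in bond order. Over all of them, on average the four forming and breaking bonds stand at 58% of their change in bond order. The two carbon-nitrogen bonds of the frame appear as C8-N3 with a bond order of 1.45 and C7-N2 with a bond order of 1.66.

How high is the saddle point? The convention comes before the number: what follows is electronic energy at B3LYP-D3/TZVP in the gas phase wherever nothing else is named, with each barrier counted from the reactant as the data set optimised it on its own. The RGD1 data set reports no path followed from this saddle point at a DFT level; it assigned the saddle point to this reaction with a trained classifier; the energies, at B3LYP-D3/TZVP, are the set's own, and the bond orders and charges are ours, at B3LYP-D3(BJ)/def2-SVP on the set's geometries. The calculation gives a 45.8 kcal/mol barrier in electronic energy at B3LYP-D3/TZVP in the gas phase (above the reactant as the data set optimised it on its own). For the two sides it gives a reaction energy of -9.3 kcal/mol in electronic energy at B3LYP-D3/TZVP in the gas phase (between the molecules of the two sides, each as the data set optimised it on its own). The way back has a 55.2 kcal/mol reverse barrier in electronic energy at B3LYP-D3/TZVP in the gas phase (above the product as the data set optimised it on its own).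

You can now go through the items one at a time. On the height: the blind forecast of 46.0 kcal/mol for the barrier in electronic energy at B3LYP-D3/TZVP in the gas phase (above the reactant as the data set optimised it on its own) lies 0.2 kcal/mol over the calculated value and counts as a hit. On the character of the saddle point: the blind forecast that the transition state would be central holds: this is a central transition state. On the new bond to hydrogen: the blind forecast of 1.35 Å for N2-H3 at the transition state is 0.30 Å longer than the calculated value. On the bond that the cyano group gives up: the forecast of 2.00 Å for C8-C1 is 0.21 Å longer than the calculated value.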